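Two bonds have to be made in the step `COC(=O)[N:4]=[N+:3]=[N-:8].C[C:9]#[C:5]c1ncco1>>COC(=O)[n:4]1[n:3][n:8][c:5](-c2ncco2)[c:9]1C`: N4-C9 and N8-C5. No bond of the drawing is broken outright; N4-N3, N3-N8 and C9-C5 remain as bonds of the new ring. The partners can be read from their structures. In the azide `COC(=O)[N:4]=[N+:3]=[N-:8]` the chain runs N4, N3, N8; N4 bears the ester group and the terminal N8 carries no substituent. In the alkyne `C[C:9]#[C:5]c1ncco1`, C9 carries a methyl group and C5 carries a five-membered ring holding one nitrogen and one oxygen. Each end of the azide chain must therefore meet one end of the triple bond: N4 bonds to C9, and N8 bonds to C5. The product `COC(=O)[n:4]1[n:3][n:8][c:5](-c2ncco2)[c:9]1C` has a new five-membered ring of N4, N3, N8, C5 and C9, with the methyl group on C9, beside the nitrogen that bears the ester group, and the other ring on C5.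

The step drawn here, read from left to right, is a 1,3-dipolar cycloaddition of an azide to an alkyne.

The saddle point and the minima on both sides of it were optimised at B3LYP-D3(BJ)/def2-SVP, and at the saddle point the reacting atoms form a ring of five atoms. Every other level here is a single point on those structures. How high is the barrier at the level of the optimisation? What reaction energy belongs to the path? And what do two further levels give for the same saddle point and the same minima?

The level is B3LYP-D3(BJ)/def2-SVP in the gas phase, the energies are given in electronic energy and a barrier is counted from the complex of the two partners, unless something else is named.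

The calculation assigns the step a barrier of 24.8 kcal/mol in electronic energy above the complex of the two partners at B3LYP-D3(BJ)/def2-SVP in the gas phase. The path as a whole shows a -59.3 kcal/mol reaction energy in electronic energy between the minima at the two ends of the path at B3LYP-D3(BJ)/def2-SVP in the gas phase.

A first single point on those structures yields a barrier of 29.2 kcal/mol in electronic energy above the complex of the two partners at M06-2X/6-311+G(d,p)//B3LYP-D3(BJ)/def2-SVP in the gas phase. For the two ends of the path it yields a -60.1 kcal/mol reaction energy in electronic energy between the minima at the two ends of the path at M06-2X/6-311+G(d,p)//B3LYP-D3(BJ)/def2-SVP in the gas phase. With B3LYP-D3(BJ)/def2-SVP as the reference, M06-2X/6-311+G(d,p)//B3LYP-D3(BJ)/def2-SVP gives a barrier, counted from the complex of the two partners, that is 4.4 kcal/mol higher, in electronic energy in the gas phase.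

A second single point on those structures gives the step a barrier of 29.1 kcal/mol in electronic energy above the complex of the two partners at ωB97X-D/def2-TZVP//B3LYP-D3(BJ)/def2-SVP in the gas phase. The two ends of the path are separated by a -61.3 kcal/mol reaction energy in electronic energy between the minima at the two ends of the path at ωB97X-D/def2-TZVP//B3LYP-D3(BJ)/def2-SVP in the gas phase. With B3LYP-D3(BJ)/def2-SVP as the reference, ωB97X-D/def2-TZVP//B3LYP-D3(BJ)/def2-SVP gives a barrier, counted from the complex of the two partners, that is 4.3 kcal/mol higher, in electronic energy in the gas phase.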